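First thought on seeing `C=C/C=C/[c:2]1o[cH:9][cH:8][cH:7]1.C1COC([CH:4]=[O:6])O1>>C=C/C=C/[C@:2]12O[C@H:9]([CH:8]=[CH:7]1)[C@H:4](C1OCCO1)[O:6]2`: how willing can this pair be? The step drawn here, read from left to right, is a hetero-Diels-Alder reaction of a diene with a heterodienophile. Partner A is `C=C/C=C/[c:2]1[cH:7][cH:8][cH:9]o1`, which bears C2, C7, C8 and C9, and partner B is `[O:6]=[CH:4]C1OCCO1`, which bears C4 and O6.

The drawing settles some things before any thinking starts. The ring oxygen joins C2 to C9, C2 carries the dienyl chain, and C4 carries the dioxolane ring. Two bonds must form: C9-C4 and C2-O6. In the drawn product, C8-C7 rises to a double bond, C9-C8 and C7-C2 drop to single bonds, and C4-O6 drops to a single bond.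

The forecaster reasoned that a furan ring would be an unwilling diene. It thought that a carbonyl group would be a reluctant dienophile with no acid at hand to activate the aldehyde. The forecaster expected the dienyl chain to help a little by spreading the positive charge at C2. It reasoned that the dioxolane ring would make the carbonyl carbon more electrophilic toward C9. It judged that these two aids would still leave the barrier hard to pass. The forecaster expected the bond from C9 to the carbonyl carbon to form ahead. It expected C2-O6 to lag since the charge at C2 should be stabilised, and it reasoned that an oxygen terminus would bond later. The forecaster concluded that both bonds would still be distant from their final lengths at the saddle point, and that the transition state should sit in the middle of the path.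

Now to the calculation, and the sceptic's questions in turn. What kind of path is this at all: is there one saddle point, or must an intermediate be sought? The search locates a saddle point with a single imaginary frequency of 244i cm-1, and the path has a single stage.

How long are the two new bonds at that point? The optimised structure has a C9-C4 distance of 1.70 Å at the transition state. The forecast of 2.05 Å for C9-C4 is 0.35 Å longer than the calculated value. The oxygen end of the forming ring has a C2-O6 distance of 2.07 Å. The forecast of 2.40 Å for C2-O6 is 0.33 Å longer than the calculated value. For scale, the path ends with a C9-C4 distance of 1.57 Å at the product end of the path and a C2-O6 distance of 1.48 Å.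

How much bonding exists at these distances? A word on terms: the bond orders are of Wiberg's kind, in the IAO basis and the charges are IAO charges, at B3LYP-D3(BJ)/def2-SVP. The saddle point carries a bond order of 0.73 for C9-C4 at the transition state and a bond order of 0.33 for C2-O6. Inside the furan ring stand a bond order of 1.69 for C8-C7, a bond order of 1.11 for C9-C8 and a bond order of 1.16 for C7-C2. The old carbonyl bond shows a bond order of 1.24 for C4-O6.

How far along is each new bond, then? C9-C4 stands at 78% of its change in bond order, and C2-O6 stands at 38% of its change in bond order. On average the two forming bonds stand at 58% of their change in bond order. The blind forecast that the transition state would be central holds: the saddle point is central.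

Energies come last, and their terms also need fixing: unless something else is named, barriers are counted from the separated molecules and given in electronic energy, in the gas phase, at ωB97X-D/def2-TZVP//B3LYP-D3(BJ)/def2-SVP. What does it cost to bend the two molecules into this shape, and what pays for it? The electronic distortion energy of partner A at B3LYP-D3(BJ)/def2-SVP in the gas phase, 36.0 kcal/mol, is larger than that of partner B, 25.4 kcal/mol. The 36.0 kcal/mol of electronic energy to distort partner A, the 25.4 kcal/mol of electronic energy to distort partner B and the electronic interaction energy of -44.8 kcal/mol between them add up to the barrier of 16.6 kcal/mol in electronic energy above the separated molecules at B3LYP-D3(BJ)/def2-SVP in the gas phase.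

Does a surrounding medium alter the height? For the polar case, going from the gas phase to the SMD (solvation model based on density) continuum model of acetonitrile at B3LYP-D3(BJ)/def2-SVP, in electronic energy, moves the barrier, counted from the separated molecules, by 0.3 kcal/mol: the two values count as about the same. For the apolar case, going from the gas phase to the SMD (solvation model based on density) continuum model of toluene at B3LYP-D3(BJ)/def2-SVP, in electronic energy, moves the barrier, counted from the separated molecules, by 0.6 kcal/mol: the two values count as about the same.

And how much hangs on the method chosen? On the geometries optimised at B3LYP-D3(BJ)/def2-SVP, the saddle point's and those of the minima on both sides, the barrier in electronic energy above the separated molecules in the gas phase comes to 16.6 kcal/mol at B3LYP-D3(BJ)/def2-SVP, 15.5 kcal/mol at B3LYP-D3(BJ)/6-31G(d), 21.1 kcal/mol at B3LYP-D3(BJ)/def2-TZVP, 16.5 kcal/mol at M06-2X/6-31G(d) and 21.3 kcal/mol at ωB97X-D/def2-TZVP. The blind forecast of 27.0 kcal/mol for the barrier in electronic energy above the separated molecules at ωB97X-D/def2-TZVP//B3LYP-D3(BJ)/def2-SVP in the gas phase lies 5.7 kcal/mol over the calculated value.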